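In `CN1[CH2:7][CH:2]=[C:3](Br)[CH2:4]1>>Cn1[cH:7][cH:2][c:3](Br)[cH:4]1.[H][H]`, H7-H4 forms. H7-C7 and C4-H4 break. As drawn, from left to right, this step is a loss of dihydrogen from a five-membered ring (a 1,4-elimination across the ring). The reactant `CN1[CH2:7][CH:2]=[C:3](Br)[CH2:4]1` is a five-membered ring of one nitrogen and four carbons. The nitrogen carries a methyl group and is bonded to C7 and C4, the two methylene carbons of the ring. Each of these bears two hydrogens, and one of each pair is named here after its carbon: H7 on C7 and H4 on C4. Between them lie C2 and C3, joined by the one double bond of the ring. C2 bears one hydrogen and C3 bears a bromine atom, so C4 is the methylene carbon bonded to the brominated carbon and C7 is the methylene carbon bonded to C2. C7 and C4 are not bonded to each other: the ring links them through the nitrogen on one side and through C2 and C3 on the other. The two named hydrogens therefore start on separate carbons, and they end as one molecule, `[H][H]`, with H7-H4 as its one bond. The unnamed hydrogens on C7 and C4 stay in place, and so do the hydrogen on C2, the bromine atom on C3, the methyl group and both ring bonds to the nitrogen. In the ring, C7-C2 and C3-C4 each rise to a double bond and C2-C3 drops to a single bond. This gives `Cn1[cH:7][cH:2][c:3](Br)[cH:4]1`, in which C7 and C4 each now bear one hydrogen. In this class one molecule passes through the saddle point; level, geometries and harmonic frequencies: B3LYP-D3(BJ)/def2-SVP; an ideal gas, 298.15 K, 1 atm; barriers count from the reactant at its lowest located minimum. Added here are the changes in zero-point energy and thermal enthalpy and the entropy term, which is minus the temperature times the change in entropy. In electronic energy 46.7 kcal/mol, in free energy 42.8 kcal/mol: this reaction's correction comes to -3.9 kcal/mol. In the 159 reactions counted for this class the median correction is -4.1 kcal/mol, four in five from -4.8 kcal/mol to -3.7 kcal/mol; here it lies inside that range. What to try on a further reaction of the class: take off 4.1 kcal/mol, allow a margin of 0.7 kcal/mol; at least four cases in five stayed inside that. Here: 46.7 kcal/mol less 4.1 kcal/mol leaves 42.6 kcal/mol, against 42.8 kcal/mol computed: 0.2 kcal/mol apart, inside the margin.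

How often such an estimate holds was counted on some computed cases of the class; for further cases it may hold less often.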